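The reactant as drawn is a carboxylic acid whose carbonyl carbon bears a methylene group, and that methylene group bears a vinyl group. The product is a vinyl ether of a ketene hemiacetal. The whole reaction is `C=[CH:7][CH2:3][C:4](O)=[O:1]>>C=[CH:7][O:1][C:4](O)=[CH2:3]`. The vinyl group is passed from carbon to the carbonyl oxygen: C7-O1 forms and C3-C7 breaks, and the reacting atoms make a ring of four atoms at the transition state.

Reactant end of the path, transition state, product end: in that order, the Wiberg orders (IAO basis, at B3LYP-D3(BJ)/def2-SVP) of the bonds that change: C7-O1 0.01, 0.53, 1.01; C3-C7 1.03, 0.49, 0.01; C3-C4 0.96, 1.23, 1.75; C4-O1 1.80, 1.37, 1.02. A synchronicity of 1 would mean that the bonds that form or break (C7-O1 and C3-C7) have all gone through the same share of their change in bond order at the transition state; it is 1.00, and the bonds that only change their order are not counted in it.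

In e, and once more in the order reactant end of the path, transition state, product end, the labelled atoms bear these IAO charges, at B3LYP-D3(BJ)/def2-SVP: C7 -0.11, 0.07, 0.06; C3 -0.29, -0.46, -0.46; C4 0.53, 0.51, 0.39; O1 -0.45, -0.38, -0.31. C3 is the methylene carbon of the acid, placed between the carboxyl carbon and the vinyl group, and it ends as the terminal carbon of a carbon-carbon double bond; in the calculation, the largest shift toward negative charge among the labelled atoms on the way to the transition state is C3's: 0.17 e. C7 is the inner carbon of the vinyl group, bonded to the methylene group in the acid and to the ether oxygen in the product; among the labelled atoms C7 has become more positive by 0.18 e on the way to the transition state, more than any other. Of the whole shift in charge on the labelled atoms the larger part lies before the transition state. Added up over the changing bonds that end at one atom, the Wiberg orders at the reactant end of the path, at the transition state and at the product end come to: C3 (C3-C7 and C3-C4): 1.99, 1.72, 1.76, at the transition state neither lowest nor highest by as much as 0.10; C7 (C7-O1 and C3-C7): 1.04, 1.02, 1.02, the same within 0.10 at all three.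

For this passage of the vinyl group from the methylene carbon to the carbonyl oxygen the calculation gives a 92.3 kcal/mol barrier in electronic energy above the minimum at the reactant end of the path at ωB97M-V/def2-TZVP//B3LYP-D3(BJ)/def2-SVP in the gas phase.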